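The forecaster could see the step as drawn, `O=[S@@:2]1[O:1][CH2:9][CH:3]=[CH:7][C@@H:5]1c1ccccc1F>>O=[S:2]=[O:1].Fc1ccccc1/[CH:5]=[CH:7]/[CH:3]=[CH2:9]`, along with the bonds that change, the level and the medium. What it could not see was any number of the calculation: no energy, no distance and no bond order was open to it. The step drawn here, read from left to right, is a retro-hetero-Diels-Alder loss of sulfur dioxide from a sultine to a diene.

The reactant is a six-membered ring made of S2, O1, C9, C3, C7 and C5. S2 carries a second oxygen outside the ring and is joined to O1 and to C5. C5 carries the fluorophenyl group, and C9 is a methylene end bound to O1. The carbon-carbon double bond of the ring lies between C3 and C7. Nothing is drawn as a formal charge on either side. The two bonds that break are C5-S2 and C9-O1. C5-C7 rises to a double bond, and so does C3-C9, while C7-C3 drops to a single bond. O1-S2 rises to a double bond, and S2 and O1 leave as one molecule, sulfur dioxide. The chain C5, C7, C3, C9 stays in one piece as the diene, with the fluorophenyl group still on C5.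

The forecaster reasoned that six electrons would move around the ring while no charge developed fully. The barrier should then stay below that of homolysis. The forecaster expected the fluorophenyl group on C5 to conjugate with the incipient C5-C7 double bond as C5-S2 stretched. That conjugation should stabilise the transition state. The forecaster thought that C9-O1 was shorter and stronger to begin with. It reasoned that this bond should therefore be stretched proportionally less at the transition state. The forecaster pictured both bonds as substantially but not completely broken, with the diene only partly formed. The transition state should then be central, lying midway along the path. The forecaster concluded with one figure for the barrier and one distance for each breaking bond.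

All that comes next describes this one step and its one computed path, taken one question at a time and beginning with the energy. Unless something else is named, an energy here is an electronic energy at ωB97M-V/def2-TZVP on geometries from B3LYP-D3(BJ)/def2-SVP in the gas phase, and a barrier is counted from the reactant at its lowest located minimum. For the step as a whole the calculation gives a reaction energy in electronic energy between the separate, relaxed molecules of the two sides at ωB97M-V/def2-TZVP//B3LYP-D3(BJ)/def2-SVP in the gas phase that comes to 6.7 kcal/mol. The step requires a barrier in electronic energy above the reactant at its lowest located minimum at ωB97M-V/def2-TZVP//B3LYP-D3(BJ)/def2-SVP in the gas phase that comes to 23.8 kcal/mol. The blind forecast of 26.0 kcal/mol for the barrier in electronic energy above the reactant at its lowest located minimum at ωB97M-V/def2-TZVP//B3LYP-D3(BJ)/def2-SVP in the gas phase lies 2.2 kcal/mol over the calculated value.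

The transition state has a single imaginary frequency of 420i cm-1, and the path has a single stage. Of the stretching of the two breaking bonds in the imaginary mode, C5-S2 makes up 14%. Of the stretching of the two breaking bonds in the imaginary mode, C9-O1 makes up 86%.

The two breaking bonds can now be taken one by one, each from the reactant end of the path to the transition state. The carbon-sulfur bond joins S2 to the carbon that bears the aryl group. The optimised structures place C5-S2 at 1.90 Å at the reactant end of the path and C5-S2 at 2.37 Å at the transition state. The forecast of 2.45 Å for C5-S2 is 0.08 Å longer than the calculated value and counts as a hit.

The carbon-oxygen bond joins O1 to the methylene end. Its distance runs from C9-O1 at 1.43 Å at the reactant end of the path to C9-O1 at 1.89 Å at the transition state. The forecast of 2.05 Å for C9-O1 is 0.16 Å longer than the calculated value. Relative to its starting length, C9-O1 is stretched more than C5-S2, so the guess that it would be stretched proportionally less does not hold.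

Distances alone leave open how far the bonding has changed, and that question calls for bond orders. Bond orders are Wiberg bond orders in the IAO basis and charges are IAO charges, at B3LYP-D3(BJ)/def2-SVP. The two breaking bonds show a C5-S2 bond order of 0.34 at the transition state and a C9-O1 bond order of 0.46. Along the carbon chain the calculation finds a C5-C7 bond order of 1.34, a C3-C9 bond order of 1.37 and a C7-C3 bond order of 1.48. The sulfur-oxygen link of the ring comes with an O1-S2 bond order of 1.09. Each breaking bond can also be placed between its two ends. C5-S2 has made 59% of its change in bond order, and C9-O1 has made 52% of its change in bond order. On average the two breaking bonds stand at 56% of their change in bond order, with a synchronicity of 0.94 at the transition state. The blind forecast that the transition state would be central holds: this is a central transition state.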